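`FC(F)(F)[C@@H:9]1[CH:6]=[CH:8][O:2]1>>FC(F)(F)/[CH:9]=[CH:6]\[CH:8]=[O:2]`

`C[Si](C)(C)[C@H:9]1[CH:6]=[CH:8][O:2]1>>C[Si](C)(C)/[CH:9]=[CH:6]\[CH:8]=[O:2]`

As drawn, from left to right, either reaction is a four-electron ring opening of a 2H-oxete.

One group on C9 is the single change between the two structures: the trifluoromethyl member carries a trifluoromethyl group there, and the trimethylsilyl member carries a trimethylsilyl group, attached through silicon. Each molecule is a four-membered ring of C9, C6, C8 and O2, with a double bond between C6 and C8 and with O2 bridging C8 and C9. C9 is the saturated ring carbon, and it also carries a hydrogen. In both reactions the ring bond O2-C9 breaks. In the same step, O2-C8 rises to a double bond, C6-C9 rises to a double bond, and C8-C6 drops to a single bond. The changed group sits directly on C9, an atom that loses a bond. Each product is an open-chain unsaturated aldehyde, with C8 as the aldehyde carbon and the group on C9, drawn cis to C8 across the new double bond.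

Electronic energy and the gas phase hold for every barrier here; for either member a barrier is the height above the reactant at its lowest located minimum; no structure is optimised anew for either level: the geometries are those of B3LYP-D3(BJ)/def2-SVP; gaps of 1.0 kcal/mol or less are left uncalled.

The trifluoromethyl member's barrier stands at 29.9 kcal/mol and the trimethylsilyl member's at 23.8 kcal/mol at B3LYP-D3(BJ)/def2-SVP: the two lie 6.1 kcal/mol apart, and the trimethylsilyl member has the lower barrier.

The barriers at B3LYP-D3(BJ)/def2-TZVP are 28.7 kcal/mol for the trifluoromethyl member and 22.3 kcal/mol for the trimethylsilyl member: the two lie 6.4 kcal/mol apart, and the trimethylsilyl member has the lower barrier.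

Between B3LYP-D3(BJ)/def2-SVP and B3LYP-D3(BJ)/def2-TZVP the two barriers move by -1.2 kcal/mol (the trifluoromethyl member) and -1.5 kcal/mol (the trimethylsilyl member); the trimethylsilyl member's barrier less the trifluoromethyl member's makes a gap of -6.1 kcal/mol before the change and of -6.4 kcal/mol after, a move of 0.3 kcal/mol.

With 368 pairs of 264 reactions of this class counted, 1.8 kcal/mol is the median size of a barrier's move and 0.3 kcal/mol that of a gap's; eight of ten gaps move by 0.6 kcal/mol or less; counted over the 296 pairs whose gap is called at B3LYP-D3(BJ)/def2-SVP: the same order at B3LYP-D3(BJ)/def2-TZVP in 291, the other order in none, too close to call in 5; the count holds this pair too.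

When a further pair of the class is taken up, the estimate of the gap at B3LYP-D3(BJ)/def2-TZVP is the gap at B3LYP-D3(BJ)/def2-SVP, to within 0.6 kcal/mol in eight cases of ten; a single barrier is another matter: its median move, 1.8 kcal/mol, is at least twice the gap's, 0.3 kcal/mol; the 0.6 kcal/mol comes from the spread of the gaps' moves and holds nothing of the error of either level.

The gap of this pair moves by 0.3 kcal/mol, which lies within the 0.6 kcal/mol of eight in ten; the order of the two holds, with the trimethylsilyl member the lower at B3LYP-D3(BJ)/def2-SVP as at B3LYP-D3(BJ)/def2-TZVP.

How often such an estimate holds was counted on some computed cases of the class; for further cases it may hold less often.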